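`C[N@@+:6](c1ccccc1)([CH2:5][C:7]#[CH:8])[O-:3]>>C[N:6](c1ccccc1)[O:3][CH:8]=[C:7]=[CH2:5]`

`C[N@@+:6](CC#N)([CH2:5][C:7]#[CH:8])[O-:3]>>C[N:6](CC#N)[O:3][CH:8]=[C:7]=[CH2:5]`

The two reactions drawn here belong to one class: read from left to right, each is a [2,3] shift of propargylamine N-oxides to O-allenyl hydroxylamines.

The two structures differ in one group on N6: the phenyl member carries a phenyl ring there, the cyanomethyl member a methylene group bearing a cyano group. Everything else is common to both. Each reactant is an amine oxide with a formal positive charge on N6 and a formal negative charge on O3. N6 also holds a methyl group and C5, the methylene carbon of a propargyl chain in which C5 is joined to C7 and a triple bond links C7 to the terminal carbon C8. In both members, C8-O3 forms and C5-N6 breaks. C7-C5 rises to a double bond. C8-C7, triple in the reactant, is a double bond in the product. The varied group is bonded directly to N6, a reacting atom that loses its bond to C5, and its own bond to N6 stays intact. Each product is an O-allenyl hydroxylamine: a neutral N6 keeps the methyl group, the varied group and O3, O3 is bonded to C8, and C8, C7 and C5 form an allene ending in a terminal methylene group at C5.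

The numbers compared are barriers at B3LYP-D3(BJ)/def2-SVP in the gas phase; no lower barrier is named where the two lie within 1.0 kcal/mol; either member's barrier starts from the reactant at its lowest located minimum; one set of geometries, from B3LYP-D3(BJ)/def2-SVP, serves both kinds of energy, and the harmonic frequencies come from there too; zero-point-corrected means that the zero-point energy of the harmonic vibrations is added to the electronic energy.

The barriers in electronic energy are 12.6 kcal/mol for the phenyl member and 13.8 kcal/mol for the cyanomethyl member: the two lie 1.2 kcal/mol apart, and the phenyl member has the lower barrier.

In the zero-point-corrected energy one finds a barrier of 10.9 kcal/mol for the phenyl member and of 12.2 kcal/mol for the cyanomethyl member; the phenyl member's is the lower by 1.3 kcal/mol.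

The phenyl member's barrier moves by -1.7 kcal/mol from electronic energy to the zero-point-corrected energy, the cyanomethyl member's by -1.6 kcal/mol; the cyanomethyl member's barrier less the phenyl member's makes a gap of +1.2 kcal/mol before the change and of +1.3 kcal/mol after, a move of 0.1 kcal/mol.

For the 46 pairs counted in this class, which 36 reactions make up, a gap moves by 0.1 kcal/mol in the median where a barrier moves by 1.7 kcal/mol (sizes alone), and by 0.1 kcal/mol or less in eight pairs of ten; 18 of the pairs have a gap that is called in electronic energy: in the zero-point-corrected energy the order is kept in 16 of these, turned round in none and too close to call in 2; the class's count takes in this pair too.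

If a further pair of this class is in question, the gap in the zero-point-corrected energy is estimated as the gap in electronic energy, plus or minus 0.1 kcal/mol in eight cases of ten; the barriers themselves move at least twice as far: 1.7 kcal/mol in the median against 0.1 kcal/mol; these numbers leave aside how near the harmonic treatment comes to the truth.

Here the gap moves by 0.1 kcal/mol, which is within the allowance of 0.1 kcal/mol; the phenyl member has the lower barrier in electronic energy and in the zero-point-corrected energy alike: the order holds.

How often such an estimate holds was counted on some computed cases of the class; for further cases it may hold less often.

The electronic barriers are better taken from ωB97M-V/def2-TZVP, which on the same geometries gives 22.6 kcal/mol for the phenyl member and 22.5 kcal/mol for the cyanomethyl member. By those values the two barriers are too close to rank. With zero-point energy, by the same corrections as above, they become 20.9 kcal/mol for the phenyl member and 20.9 kcal/mol for the cyanomethyl member, so there the two barriers are too close to rank.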